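My page shows one drawing: `COc1ccc([CH:7]=[N+:9]=[N-:4])cc1.FC(F)(F)OC[C:3]#[CH:6]>>COc1ccc([C@@H:7]2[N:9]=[N:4][C:3](COC(F)(F)F)=[CH:6]2)cc1`. The forecaster thought that no bond would break outright, so the step should be exothermic and the transition state should be early.

As drawn, from left to right, this step is a 1,3-dipolar cycloaddition of a diazo compound to an alkyne. Partner A is `COc1ccc([CH:7]=[N+:9]=[N-:4])cc1`, which bears N4, C7 and N9, and partner B is `[CH:6]#[C:3]COC(F)(F)F`, which bears C3 and C6.

I read the drawing before I go on. C7 carries the aryl ring with its para methoxy group. C7 is joined to N9, and N9 is joined to N4. C3 carries the methylene group, and the trifluoromethoxy group stands behind it. C6 is the terminal carbon of the triple bond. Two bonds form: C7-C6 and N4-C3. A five-membered ring closes from C7, C6, C3, N4 and N9. C7-N9 drops to a single bond, and C6-C3 drops to a double bond.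

Which end goes where? The forecaster reasoned that C7 was the nucleophilic end of the diazo unit. It reasoned that the para methoxy group raised the electron density there further. It judged C6 to be the more electrophilic end of the alkyne. It argued that the oxygen-bearing groups would withdraw density through C3. N4 should be the less nucleophilic end. So the forecaster expected C7-C6 to be noticeably shorter than N4-C3 at the transition state, with N4-C3 still long. On the height of the barrier, the forecaster reasoned that the triple bond had to bend and that the alkyne was only weakly activated. It thought that the substituents gave a reasonable frontier match.

Now I turn to the computed saddle point. It has a single imaginary frequency of 432i cm-1, and the path has a single stage. The reacting atoms form a ring of five atoms here.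

I start with the carbon-carbon contact. My yardstick is C7-C6 at 1.49 Å at the product end of the path. Against that stands C7-C6 at 2.21 Å at the transition state. The forecast of 2.22 Å for C7-C6 proved 0.01 Å too long, which counts as a hit.

For the nitrogen-carbon contact the yardstick is N4-C3 at 1.43 Å at the product end of the path. Beside it I set N4-C3 at 2.36 Å at the transition state. The forecast of 2.60 Å for N4-C3 proved 0.24 Å too long.

I look at the motion next. Of the stretching of the two forming bonds in the imaginary mode, C7-C6 makes up 65%.

How far have the bonds come? I need a scale for that. The charges are IAO charges and the bond orders are of Wiberg's kind, in the IAO basis, at B3LYP-D3(BJ)/def2-SVP. The two forming bonds stand at C7-C6 with a bond order of 0.31 at the transition state and N4-C3 with a bond order of 0.23. The other three show C7-N9 with a bond order of 1.27, C6-C3 with a bond order of 2.55 and N9-N4 with a bond order of 2.29. As progress, C7-C6 has made 30% of its change in bond order, and N4-C3 has made 21% of its change in bond order. The two forming bonds have made 26% of their change in bond order on average.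

That brings me to where the saddle point sits on the path. The blind forecast that the transition state would be early holds: the saddle point is early.

Now the electrons. The gap from the HOMO of partner A to the LUMO of partner B at B3LYP-D3(BJ)/def2-SVP, 5.2 eV, is smaller than the gap from the HOMO of partner B to the LUMO of partner A at B3LYP-D3(BJ)/def2-SVP, 6.4 eV. I check the charge on each partner. Partner A has given up 0.12 e of charge at the transition state, and partner B has taken up 0.12 e of charge at the transition state.

Energies come now. The setting, unless another is named: electronic energy, ωB97M-V/def2-TZVP//B3LYP-D3(BJ)/def2-SVP, the gas phase, with a barrier measured from the complex of the two partners. I take the overall step first. The calculation gives a reaction energy that comes to -52.4 kcal/mol between the minima at the two ends of the path, in electronic energy at ωB97M-V/def2-TZVP//B3LYP-D3(BJ)/def2-SVP in the gas phase.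

The climb comes out as a barrier that comes to 16.2 kcal/mol above the complex of the two partners, in electronic energy at ωB97M-V/def2-TZVP//B3LYP-D3(BJ)/def2-SVP in the gas phase. The blind forecast of 13.5 kcal/mol for the barrier in electronic energy above the complex of the two partners at ωB97M-V/def2-TZVP//B3LYP-D3(BJ)/def2-SVP in the gas phase proved 2.7 kcal/mol too low.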